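What does the drawing settle before anything is computed? The reaction as drawn for the tert-butyl member is `O=c1o[cH:1][cH:4][cH:9][c:8]1F.CC(C)(C)[C:5]#[CH:6]>>CC(C)(C)[C:5]1=[CH:6][C@@H:1]2OC(=O)[C@@:8]1(F)[CH:9]=[CH:4]2`. In the ring `O=c1o[cH:1][cH:4][cH:9][c:8]1F`, fluorine sits on C8, next to the lactone carbonyl, and the ring oxygen is bonded to C1. The partner here is `[CH:6]#[C:5]C(C)(C)C`, with the tert-butyl group on C5 and a hydrogen on C6. The other member has `[CH:6]#[C:5]c1ccc(OC)cc1` in its place, with 4-methoxyphenyl on C5. Two bonds form, C8-C5 and C1-C6. The group that varies stands directly on C5, an atom that gains a bond.

What would one expect from these structures alone? The forecaster reasoned that the 4-methoxyphenyl group would delocalize positive charge building on C5 by direct conjugation. It thought the methoxy oxygen would boost that effect. The forecaster argued that a tert-butyl group would offer C5 no conjugation and would stand in the way at C8. It concluded that the 4-methoxyphenyl member should have the lower barrier. The forecaster also guessed a size for the gap.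

The level is ωB97M-V/def2-TZVP//B3LYP-D3(BJ)/def2-SVP in the gas phase and the energies are given in electronic energy, unless something else is named; a barrier is counted from the separated molecules. The blind forecast that the 4-methoxyphenyl member would have the lower barrier holds: the barrier in electronic energy above the separated molecules at ωB97M-V/def2-TZVP//B3LYP-D3(BJ)/def2-SVP in the gas phase for the 4-methoxyphenyl member, 20.7 kcal/mol, is lower than that for the tert-butyl member, 22.1 kcal/mol. On the size of the separation, the blind forecast of 3.0 kcal/mol for the gap by which the 4-methoxyphenyl member would lie below the other, both barriers taken in electronic energy above the separated molecules at ωB97M-V/def2-TZVP//B3LYP-D3(BJ)/def2-SVP in the gas phase, came out 1.6 kcal/mol too large, which counts as a hit. Read from one member to the other, the barrier in electronic energy above the separated molecules at ωB97M-V/def2-TZVP//B3LYP-D3(BJ)/def2-SVP in the gas phase of the 4-methoxyphenyl member lies 1.4 kcal/mol below that of the tert-butyl member.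

A barrier alone leaves open what each saddle point looks like. The bond to ask about is C8-C5, at the carbon that carries the group, and beside it C1-C6. By bond order is meant the Wiberg bond order in the IAO basis, by charge the IAO charge, at B3LYP-D3(BJ)/def2-SVP. How far has each bond come in each member? At the transition state of the tert-butyl member, C1-C6 is further along than C8-C5, and at the transition state of the 4-methoxyphenyl member, C1-C6 is further along than C8-C5. And where on the path does the saddle point sit? The transition state is early in both members. What of the mean progress of the forming bonds and the charges on the reacting carbons? The two members are about the same in the mean share of their change in bond order that the two forming bonds have made, the charge on C8, the charge on C1, the charge on C5 and the charge on C6, all at the transition state. How evenly do C8-C5 and C1-C6 change, then? The synchronicity at the transition state of the 4-methoxyphenyl member, 0.51, is smaller than that at the transition state of the tert-butyl member, 0.73. Where does the step end? The reaction energy in electronic energy between the separate, relaxed molecules of the two sides at ωB97M-V/def2-TZVP//B3LYP-D3(BJ)/def2-SVP in the gas phase for the tert-butyl member, -40.3 kcal/mol, and that for the 4-methoxyphenyl member, -39.5 kcal/mol, are about the same. A last question: do the barriers keep their order when the energies come from the method used for the geometries? The barrier in electronic energy above the separated molecules at B3LYP-D3(BJ)/def2-SVP in the gas phase for the 4-methoxyphenyl member, 13.7 kcal/mol, is lower than that for the tert-butyl member, 16.1 kcal/mol.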